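A pyridine ring, a pyrrolidine ring and a quinoline share the board in `Cc1[c:5]([NH:1][C:8]([C@H:6]2[N:4](CC[CH2:2]2)S(c2cccc3c2nccc3)(=O)=O)=[O:3])c(C)ncc1`. The pyridine carries methyl groups on both flanks of C5, and C5 holds the amide nitrogen N1. N1 also holds H1 and the carbonyl carbon C8; C8 holds O3 and C6, and C6 belongs to the pyrrolidine, whose ring nitrogen N4 carries a sulfonyl group tied to the quinoline. The step is a turn around the bond from carbon to nitrogen in an N-aryl amide. We mark C8-N1 as the axis: O3 and C6 sit at its carbon end, while C5 with its pyridine and H1 sit at its nitrogen end. A neural network potential named OrbMol v2 yielded coordinates and energies. The drawing leaves us questions. Which neighbour of N1 faces O3 at each stage? Does N1 keep its shape on the way over? Do the bonds around C8 stretch? Does H1 stay near N4? Do the pyridine and the pyrrolidine sit still while the axis turns? What does the passage cost in each direction? We start with the shape. At the start C5 stands on the side of O3, and at the end H1 does. The torsion angle O3-C8-N1-H1 passes from about 170° through 54° at the saddle point to about 10°, and the dihedral angle O3-C8-N1-C5 is about -10° at the start, -74° at the transition state and about 175° at the end. At the saddle point C5 and H1 straddle the carbonyl plane and lean toward O3. At the transition state C8-N1 reads 1.44 Å; it is 1.36 Å at the start and 1.37 Å at the end. The sum of the three bond angles at N1 is 360° at the start, about 340° in the transition structure and 359° at the end. At the transition state C8-C6 measures 1.53 Å; it is 1.52 Å at the start and 1.53 Å at the end, and at the saddle point C8-O3 is 1.20 Å; it is 1.21 Å at the start and 1.22 Å at the end. The distance H1···N4 is 2.2 Å at the start, 3.4 Å in the transition state and 3.9 Å at the end. OrbMol v2 was built to copy ωB97M-V/def2-TZVPD. A turn about C5-N1 comes with the motion, and the group joined through C8-C6 turns as well. The dihedral angle N1-C8-C6-C2 is about 105° at the start, 132° in the transition state and about -175° at the end. The zero is the starting minimum, with gas-phase electronic energy. We read a 19.6 kcal/mol barrier. A single starting conformer stands behind the barrier. Counted from the start, the final form is 4.1 kcal/mol higher, and the profile gives a barrier of 15.5 kcal/mol for the way back. Just one of the two ways over the top was followed.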